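`[CH:9]#[N+:5][NH-:7].CC(=O)O[C:6]1=[CH:8]CCC1`

Start with the ring of five atoms at the saddle point: C9, N5 and N7 come from one molecule, C6 and C8 from the other. Here is the reaction as drawn: `[CH:9]#[N+:5][NH-:7].CC(=O)O[C:6]1=[CH:8]CCC1>>CC(=O)O[C@:6]12CCC[C@H:8]1[CH:9]=[N:5][NH:7]2`. As drawn, from left to right, this step is a 1,3-dipolar cycloaddition of a nitrile imine to an alkene.

What does each molecule bring? The nitrile imine `[CH:9]#[N+:5][NH-:7]` is a chain of three heavy atoms. C9 carries one hydrogen and is triple-bonded to N5. N5 carries the formal positive charge and is singly bonded to N7, and N7 carries one hydrogen and the formal negative charge.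

The alkene `CC(=O)O[C:6]1=[CH:8]CCC1` is a five-membered carbon ring with one double bond, C6-C8. What sits on that double bond? C6 carries the ester oxygen of an acetate group and has no hydrogen; C8 carries one hydrogen. Three methylene groups complete the carbon ring between C8 and C6.

Which bonds change? Two bonds form. C9-C8 joins the carbon end of the nitrile imine to the alkene carbon that bears hydrogen, and N7-C6 joins the nitrogen end to the alkene carbon that bears the ester oxygen. C9-N5 drops to a double bond, and C8-C6 drops to a single bond.

What is new in `CC(=O)O[C@:6]12CCC[C@H:8]1[CH:9]=[N:5][NH:7]2`? A ring closes through C6, C8, C9, N5 and N7, and it is fused to the carbon ring at C6-C8. C6 now bears N7 beside the ester oxygen, C8 bears C9 beside its hydrogen, and both are drawn as stereocentres. Neither nitrogen carries a formal charge any longer.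

Both barriers count from the separated molecules, at B3LYP-D3(BJ)/def2-SVP in the gas phase, with geometries and harmonic frequencies of that level; in this class two molecules meet at the saddle point. Zero-point energy is what a molecule's vibrations keep at absolute zero; a barrier takes in its change from starting point to saddle point. In electronic energy 2.5 kcal/mol, with zero-point energy 4.0 kcal/mol: this reaction's correction comes to +1.5 kcal/mol. In the 176 reactions counted for this class the median correction is +1.4 kcal/mol, four in five from +0.8 kcal/mol to +1.6 kcal/mol. A margin of 0.6 kcal/mol around the electronic barrier plus 1.4 kcal/mol took in at least four in five of these reactions: keep it for a further reaction. Here: 3.9 kcal/mol by the sum, 4.0 kcal/mol by the calculation: 0.1 kcal/mol apart, inside the margin.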